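`CO[C:9]1=[C:7](C)[C@H:1]2[CH:2]=[C:11](C(F)(F)F)[C@@H:4]1[C:6](=O)[O:3]2`

C1 and C4, the two bridgehead carbons of the reactant, each carry one hydrogen, and the reaction as drawn is `CO[C:9]1=[C:7](C)[C@H:1]2[CH:2]=[C:11](C(F)(F)F)[C@@H:4]1[C:6](=O)[O:3]2>>O=[C:6]=[O:3].CO[c:9]1[cH:4][c:11](C(F)(F)F)[cH:2][cH:1][c:7]1C`. As drawn, from left to right, this step is a retro-Diels-Alder loss of carbon dioxide from the bicyclic adduct of a 2-pyrone and an alkyne. C1 is bonded to the ring oxygen O3, to C2 and to C7; C7 bears a methyl group and is double-bonded to C9, which bears a methoxy group. C4 is bonded to the carbonyl carbon C6, to C9 and to C11; C11 bears the trifluoromethyl group and is double-bonded to C2, which carries a hydrogen. The carbons C1, C2, C11, C4, C9 and C7 form a six-membered ring, and the ester unit of C6 and O3 spans that ring as a two-atom bridge between C1 and C4. C4-C6 breaks, and C1-O3 breaks in the same step. O3-C6 rises to a double bond, and C6 ends with two double bonds to oxygen in carbon dioxide. The ring of six carbons is a benzene ring in the other product: C9-C7 and C11-C2, double as drawn in the reactant, and C4-C11, C4-C9, C2-C1 and C1-C7, single as drawn there, are aromatic ring bonds in the arene. C1 and C4 are stereocentres in the reactant, and the arene has none. Every barrier is taken from the reactant at its lowest located minimum; no structure was relaxed in a solvent model: each such model acts on the gas-phase geometries as they are; barriers are told in electronic energy, at B3LYP-D3(BJ)/def2-SVP. For this step a barrier of 12.2 kcal/mol in the gas phase stands beside one of 10.8 kcal/mol in a conductor-like polarizable continuum model of acetonitrile; the shift with the change of medium is -1.4 kcal/mol. Among the steps counted for the class, 367 in all, the same change of medium shifts the barrier by -1.0 kcal/mol in the median, and by -1.8 kcal/mol to -0.2 kcal/mol in eight of ten; this step, itself counted, lies within that span. Where a further step of this class comes in, the barrier in the gas phase less 1.0 kcal/mol serves as the estimate of the one in the conductor-like model of acetonitrile, the margin being 0.8 kcal/mol (so far does the span reach from its median); the margin is as wide as the shift scatters in the class and says nothing of a model's accuracy; at 0.8 kcal/mol the margin is over half of the median's 1.0 kcal/mol: the rule says which way the barrier shifts rather than how far. Taking this step as the case, 12.2 kcal/mol less 1.0 kcal/mol is 11.2 kcal/mol; the barrier computed in the conductor-like model of acetonitrile is 10.8 kcal/mol, and that leaves 0.4 kcal/mol, inside the margin; with nothing taken off the gap would be 1.4 kcal/mol.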